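`N#CC[N:6]=[N+:3]=[N-:2].CC(C)(C)[CH:5]=[CH2:8]>>CC(C)(C)[C@H:5]1[N:6](CC#N)[N:3]=[N:2][CH2:8]1`

`N#CC[N:6]=[N+:3]=[N-:2].COC(OC)[CH:5]=[CH2:8]>>COC(OC)[C@H:5]1[N:6](CC#N)[N:3]=[N:2][CH2:8]1`

As drawn, from left to right, either reaction is a 1,3-dipolar cycloaddition of an azide to an alkene.

The single change between the two structures is the group on C5: the tert-butyl member carries a tert-butyl group there, and the dimethoxymethyl member carries a dimethoxymethyl group, a carbon bearing one hydrogen and two methoxy groups. Everything else in the reacting atoms is shared. The azide in each member is cyanomethyl azide, in which a methylene carbon links the cyano group to N6. N6 is bonded to N3, which has a formal positive charge, and N3 to the terminal N2, which has a formal negative charge. The alkene in each member is terminal: C5 is its substituted carbon, bonded to one hydrogen, and C8 is its methylene end. Two bonds form, N6-C5 and N2-C8, and no bond is severed. C5-C8 drops to a single bond, and N6-N3 drops to a single bond. The changed group therefore stands directly on an atom of a new bond, and C8 is the neighbour of that atom. Each product is a triazoline, a five-membered ring of N6, N3, N2, C8 and C5, with a double bond between N3 and N2. In that ring N6 bears the cyanomethyl group, C5 bears the changed group, and C8 bears two hydrogens.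

Both kinds of energy are computed on one set of geometries, optimised at B3LYP-D3(BJ)/def2-SVP, with the harmonic frequencies from there; the zero of both barriers is the separated molecules; the level and the medium stay the same throughout: B3LYP-D3(BJ)/def2-SVP, in the gas phase; no lower barrier is named where the two lie within 1.0 kcal/mol; zero-point-corrected means that the zero-point energy of the harmonic vibrations is added to the electronic energy.

In electronic energy one finds a barrier of 11.1 kcal/mol for the tert-butyl member and of 6.1 kcal/mol for the dimethoxymethyl member, a gap of 5.0 kcal/mol with the dimethoxymethyl member as the lower.

The barriers in the zero-point-corrected energy are 12.3 kcal/mol for the tert-butyl member and 7.6 kcal/mol for the dimethoxymethyl member; the gap is 4.7 kcal/mol, and the lower barrier is the dimethoxymethyl member's.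

Between electronic energy and the zero-point-corrected energy the two barriers move by +1.2 kcal/mol (the tert-butyl member) and +1.5 kcal/mol (the dimethoxymethyl member); the gap, the dimethoxymethyl member's barrier less the tert-butyl member's, goes from -5.0 kcal/mol to -4.7 kcal/mol: a move of 0.3 kcal/mol.

Across 837 counted pairs of 758 reactions in this class, a single barrier moves by a median of 1.2 kcal/mol, the gap of a pair by a median of 0.1 kcal/mol, signs left aside; eight of ten gaps stay within 0.2 kcal/mol; 487 of the pairs have a gap that is called in electronic energy: in the zero-point-corrected energy the order is kept in 466 of these, turned round in none and too close to call in 21; this pair is among those counted.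

If a further pair of this class is in question, the gap in electronic energy stands for the gap in the zero-point-corrected energy, give or take 0.2 kcal/mol in eight cases of ten; the barriers themselves move at least twice as far: 1.2 kcal/mol in the median against 0.1 kcal/mol; the 0.2 kcal/mol comes from the spread of the gaps' moves and says nothing of the error of the harmonic treatment.

Worked on this pair: a move of 0.3 kcal/mol, beyond the allowance of 0.2 kcal/mol; the order of the two holds, with the dimethoxymethyl member the lower in electronic energy as in the zero-point-corrected energy.

How often such an estimate holds was counted on some computed cases of the class; for further cases it may hold less often.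

Outside that comparison, on the same geometries, the more reliable ωB97M-V/def2-TZVP gives electronic barriers of 17.9 kcal/mol for the tert-butyl member and 13.6 kcal/mol for the dimethoxymethyl member.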